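What does it take to join these two molecules into one ring? I write the step down: `c1ccc([C:9]#[N+:6][CH2-:8])cc1.Brc1ccc([C:5]#[CH:2])cc1>>Brc1ccc([C:5]2=[CH:2][CH2:8][N:6]=[C:9]2c2ccccc2)cc1`

The step drawn here, read from left to right, is a 1,3-dipolar cycloaddition of a nitrile ylide to an alkyne. Partner A is `[CH2-:8][N+:6]#[C:9]c1ccccc1`, which bears N6, C8 and C9, and partner B is `[CH:2]#[C:5]c1ccc(Br)cc1`, which bears C2 and C5.

I start with partner A. Its chain runs C9, N6, C8. N6 carries the positive formal charge and C8 the negative one. C9 bears a phenyl ring. Now partner B. C5 bears the bromophenyl ring and C2 bears one hydrogen. I match the ends against the product. Two bonds form: C9-C5 and C8-C2. Nothing breaks. C9-C5 joins the two carbons that carry benzene rings. C8-C2 joins the two carbons that carry hydrogens. C5-C2 and C9-N6 are drawn triple on the left and double on the right. The drawn product holds a five-membered ring.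

I have my questions now. How long are the new bonds at the saddle point? Do they grow at one pace? Which partner gives electrons? How high is the climb, and where does it end?

I go to the saddle point. It shows 2.58 Å for C9-C5 and 2.38 Å for C8-C2 at the transition state. The closed ring has C9-C5 at 1.50 Å at the product end of the path and C8-C2 at 1.50 Å.

How far has each bond come? I fix my terms here: by bond order is meant the Wiberg bond order in the IAO basis, by charge the IAO charge. The bond order of C8-C2 at the transition state, 0.25, is larger than that of C9-C5, 0.13. C9-C5 stands at 12% of its change in bond order at the transition state, and C8-C2 stands at 24% of its change in bond order. As for the sequence, along the path C9-C5 lags behind C8-C2. The path carries a synchronicity of 0.68 at the transition state.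

Does the path break into parts? Along the path the bonds change in one stage. Where on the way does the saddle point lie? On average the two forming bonds stand at 18% of their change in bond order at the transition state, and this is an early transition state.

What about the bonds that are already there? I check C5-C2 and C8-N6 next. The optimised saddle point has a C5-C2 bond order of 2.59 at the transition state and a C8-N6 bond order of 1.37.

Which partner gives electrons? I compare the frontier orbitals of the separate molecules. The gap from the HOMO of partner A to the LUMO of partner B at B3LYP-D3(BJ)/def2-SVP, 4.0 eV, is smaller than the gap from the HOMO of partner B to the LUMO of partner A at B3LYP-D3(BJ)/def2-SVP, 5.0 eV. I turn to the charge flow itself. Partner A has given up 0.17 e of charge at the transition state, and partner B has taken up 0.17 e of charge at the transition state.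

Only now do I ask for the height. Barriers are counted from the separated molecules; unless something else is named they are given in electronic energy, in the gas phase, at B3LYP-D3(BJ)/def2-SVP. In the calculation, with the saddle point and the minima on both sides kept as optimised at B3LYP-D3(BJ)/def2-SVP, the barrier in electronic energy above the separated molecules in the gas phase comes to 2.3 kcal/mol at B3LYP-D3(BJ)/def2-SVP, 5.8 kcal/mol at ωB97X-D/def2-SVP and 8.1 kcal/mol at ωB97X-D/def2-TZVP.

I add one continuum medium. Going from the gas phase to the SMD (solvation model based on density) continuum model of acetonitrile at B3LYP-D3(BJ)/def2-SVP, in electronic energy, raises the barrier, counted from the separated molecules, by 2.2 kcal/mol.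

Where does the step end? The ring closes with a -91.2 kcal/mol reaction energy in electronic energy between the separate, relaxed molecules of the two sides at B3LYP-D3(BJ)/def2-SVP in the gas phase.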